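Two groups sit on the reacting sulfur of the sulfide `C[S:5]C(F)(F)F`: a methyl group and a trifluoromethyl group, each bonded to S5 through carbon. In the peracid `N#Cc1cccc([C:4](=[O:6])[O:9][OH:1])c1` the reacting atoms form a chain attached to a benzene ring: C4 carries the double-bonded O6 and the single-bonded O9, O9 is bonded to O1, and O1 bears H1. C4 is itself a substituent of the six-membered ring, and a cyano group stands meta to it. The reaction as drawn is `C[S:5]C(F)(F)F.N#Cc1cccc([C:4](=[O:6])[O:9][OH:1])c1>>C[S@:5](C(F)(F)F)=[O:1].N#Cc1cccc([C:4]([OH:6])=[O:9])c1`. As drawn, from left to right, this step is an oxidation of a sulfide or thiophene at sulfur by a peracid.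

Two bonds form in this step and two break. The oxygen that ends on sulfur is O1, the terminal oxygen of the chain. S5-O1 is the new bond at sulfur, and O1-O9 breaks, which separates O1 from the peracid. H1 stays within the peracid partner: O1-H1 breaks and H1-O6 forms, with O6 the oxygen double-bonded to C4 in the reactant. Two bonds at C4 also change order as drawn. C4-O6 drops to a single bond, and O9-C4 rises to a double bond. The new sulfur compound has S5 bearing the methyl group, the trifluoromethyl group and a double bond to O1, and it is drawn with a defined configuration at S5. The other product is a carboxylic acid in which O9 is the double-bonded oxygen and O6 carries the former H1. The cyano group and the benzene ring hold none of the changing bonds.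

The geometries come from B3LYP-D3(BJ)/def2-SVP; the barriers, electronic energies in the gas phase, count from the separated molecules. At B3LYP-D3(BJ)/def2-SVP this step's barrier is 10.0 kcal/mol, at B3LYP-D3(BJ)/def2-TZVP 9.9 kcal/mol: a move by -0.1 kcal/mol. Of its class 56 steps are computed alike: for them that move has a median of +0.6 kcal/mol, and eight of ten lie between -0.8 kcal/mol and +2.1 kcal/mol: this step lies inside that span. In eight of ten or more of these steps the class's median, added to the barrier at B3LYP-D3(BJ)/def2-SVP, gave the barrier at B3LYP-D3(BJ)/def2-TZVP to within 1.5 kcal/mol: on a next step of the class computed alike allow for that much. Tried on this step: 10.6 kcal/mol expected, 9.9 kcal/mol found at B3LYP-D3(BJ)/def2-TZVP: off by 0.7 kcal/mol, inside the allowance.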